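The bonds to be made in `C[N-:5][N+:8]#[C:4]c1ccc(F)cc1.C=[C:3]=[CH2:7]>>C=[C:3]1[N:5](C)[N:8]=[C:4](c2ccc(F)cc2)[CH2:7]1` are C4-C7 and N5-C3; the drawn structures show no link that is cut outright, and the rest of the change lies in two multiple bonds. C4-N8 is a triple bond in the nitrile imine, and it drops to a double bond. C7-C3 is one of the two double bonds of allene, and it drops to a single bond. The other double bond of allene, from C3 to the unlabelled methylene carbon, stays as drawn and ends up outside the ring. Read along the nitrile imine, N5 carries the methyl group and a formal negative charge, N8 in the middle carries a formal positive charge, and C4 carries the para-fluorophenyl group. N5 and C4 are the two ends of this three-atom chain. Allene offers three carbons in a row: C7 at one end, C3 in the centre, and the unlabelled methylene carbon at the other end. The product tells which carbons are used: N5 goes to the central carbon C3, and C4 goes to the terminal carbon C7. The two ends of the chain bridge one carbon-carbon double bond of allene, and a five-membered ring closes. A walk round that ring as drawn passes N5, N8, C4, C7, C3 and returns to N5. The formal charges are gone in the product. N5 holds three single bonds, to the methyl carbon, to N8 and to C3. C4 holds the aryl ring, N8 and C7. C7 is still a methylene carbon, now standing between C4 and C3, and C3 carries the exocyclic methylene group. All of this belongs to one reaction step, and at its saddle point the reacting atoms C3, N5, N8, C4 and C7 form a ring of five atoms.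

No structure was relaxed in a solvent: each number there rests on single points at the gas-phase geometries and is set against the gas phase; energies are electronic, at B3LYP-D3(BJ)/def2-SVP, the barrier counted from the complex of the two partners; 0.5 kcal/mol or less counts as about the same. The calculation gives this step a barrier of 9.2 kcal/mol in the gas phase. For acetonitrile, the conductor-like model raises the barrier by 0.3 kcal/mol; SMD raises it by 0.4 kcal/mol: both count as about the same as in the gas phase. For toluene, the conductor-like model raises the barrier by 0.2 kcal/mol; SMD raises it by 0.4 kcal/mol: both count as about the same as in the gas phase. Acetonitrile and toluene leave the barrier about where the other does, 0.1 kcal/mol apart, both in the conductor-like model. Charges are IAO charges. The labelled atoms are N5, N8 and C4 of the nitrile imine chain and C3 and C7 of allene; at them C4-C7 and N5-C3 form, C4-N8 drops to a double bond and C7-C3 drops to a single bond. Signs aside, the labelled atoms bear 0.23 e less charge at the transition state than at the reactant end of the path. Of every 100 steps computed alike whose labelled atoms bear over 0.10 e less charge, signs aside, at the transition state, acetonitrile in the conductor-like model lowers the barrier in 31, leaves it about the same in 36 and raises it in 33: this step is one of the 36 with about the same barrier; in SMD acetonitrile leaves this step's barrier about the same.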